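`[H]/[N:8]=[C:2](O)/[C:4](C)=[C:7](\N)O`

Four atoms make the ring in which everything changes at the saddle point: N8, C2, C4, C7. Let me read them off `[H]/[N:8]=[C:2](O)/[C:4](C)=[C:7](\N)O`. N8 is an imine nitrogen, doubly bonded to C2, and it carries one hydrogen. C2 also bears a hydroxyl group. C4 carries the methyl group and is doubly bonded to C7. C7 holds an amino group and a hydroxyl group.

Now the product, `C[C:4]1=[C:2](O)[NH:8][C:7]1(N)O`. C7-N8 forms. That new bond joins the two ends of the chain. C2-N8 drops to a single bond. C2-C4 rises to a double bond. C7-C4 drops to a single bond. Four bonds change, all among these four atoms. Good, the step is clear to me.

Next I need an energy, and with it a convention: the level is B3LYP-D3(BJ)/def2-SVP in the gas phase and the energies are given in electronic energy, unless something else is named; a barrier is counted from the minimum at the reactant end of the path. The saddle point and the minima on both sides were optimised there. Every other level is a single point on those structures.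

What is open? How much does the barrier move when I change the level? Which way does it go each time?

I take the shifts one by one. I begin by leaving out the dispersion term: going from B3LYP-D3(BJ)/def2-SVP to B3LYP/def2-SVP//B3LYP-D3(BJ)/def2-SVP, in electronic energy in the gas phase, moves the barrier, counted from the minimum at the reactant end of the path, by 0.5 kcal/mol, which counts as about the same. I move on to another level with another basis set: going from B3LYP-D3(BJ)/def2-SVP to M06-2X/def2-TZVP//B3LYP-D3(BJ)/def2-SVP, in electronic energy in the gas phase, moves the barrier, counted from the minimum at the reactant end of the path, by 0.4 kcal/mol, which counts as about the same. One level remains: going from B3LYP-D3(BJ)/def2-SVP to ωB97M-V/def2-TZVP//B3LYP-D3(BJ)/def2-SVP, in electronic energy in the gas phase, lowers the barrier, counted from the minimum at the reactant end of the path, by 2.3 kcal/mol.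

Now the barriers themselves, in the same order. How high is the climb at each level? The calculation gives the answer directly: keeping the structures of the saddle point and of the minima on both sides as B3LYP-D3(BJ)/def2-SVP gave them, the barrier in electronic energy above the minimum at the reactant end of the path in the gas phase is 49.4 kcal/mol at B3LYP-D3(BJ)/def2-SVP, 48.9 kcal/mol at B3LYP/def2-SVP, 49.1 kcal/mol at M06-2X/def2-TZVP and 47.1 kcal/mol at ωB97M-V/def2-TZVP.

The reaction energies get their own turn. Where does the product minimum lie? At the geometry's own level the calculation gives a reaction energy in electronic energy between the minima at the two ends of the path at B3LYP-D3(BJ)/def2-SVP in the gas phase that comes to 36.8 kcal/mol. Next the calculation gives a reaction energy in electronic energy between the minima at the two ends of the path at B3LYP/def2-SVP//B3LYP-D3(BJ)/def2-SVP in the gas phase that comes to 35.9 kcal/mol. Then comes a reaction energy in electronic energy between the minima at the two ends of the path at M06-2X/def2-TZVP//B3LYP-D3(BJ)/def2-SVP in the gas phase that comes to 31.9 kcal/mol. To close, the calculation gives a reaction energy in electronic energy between the minima at the two ends of the path at ωB97M-V/def2-TZVP//B3LYP-D3(BJ)/def2-SVP in the gas phase that comes to 30.9 kcal/mol.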